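What could the forecaster see, and what was hidden from it? It saw the two drawn molecules, the product, and the list of bonds that change. It saw no energy, no length and no bond order. To name the players: partner A is `N[CH:7]=[O:8]`, which bears C7 and O8, and partner B is `C=[CH:4][O:5]N`, which bears C4 and O5. Read from the drawings, O5-C7 forms and C4-O8 forms, while C4-O5 breaks. The four atoms C4, O5, C7 and O8 close a ring of four atoms at the transition state. The whole reaction is `N[CH:7]=[O:8].C=[CH:4][O:5]N>>C=[CH:4][O:8][C@H:7](N)[O:5]N`.

From that much, the forecaster reasoned toward a barrier. It pictured the carbon-oxygen single bond of the vinyl ether adding across the carbonyl group in a cyclic four-centre exchange. Such an exchange was expected to be poorly stabilised. The forecaster judged the vinylic carbon to be a poor place for substitution, and it thought the oxygen bearing the amino group only a moderate leaving group. The forecaster argued that the amide nitrogen would make the carbonyl oxygen a better nucleophile, but that it would also make the carbonyl carbon a poorer electrophile. The alkene was expected to offer no relief, since the forecaster thought it only a spectator. A high barrier was therefore expected. On the position of the saddle point, the forecaster reasoned that a carbonyl pi bond and a sigma bond are traded for two sigma bonds, so that the step should be close to thermoneutral and the transition state should sit midway. The breaking bond at C4 was expected to be stretched beyond a normal single bond, and the forming bond at C4 was expected to be somewhat longer still.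

What has to be known before any of this can be weighed? The geometry comes ahead of the energies. How long is the bond that forms at C4? The optimised saddle point has C4-O8 measuring 1.80 Å at the transition state, against C4-O8 measuring 1.37 Å at the product end of the path. On this distance, the blind forecast of 1.98 Å for C4-O8 at the transition state was 0.18 Å too long. And the bond that C4 gives up? It starts as C4-O5 measuring 1.37 Å at the reactant end of the path, and the saddle point shows C4-O5 measuring 1.74 Å at the transition state. The forecast of 1.90 Å for C4-O5 was 0.16 Å too long. Setting the two bonds at C4 side by side, C4-O8 at the transition state, 1.80 Å, is longer than C4-O5, 1.74 Å.

Lengths alone do not say how far a bond has changed, and a convention is needed here: the bond orders are of Wiberg's kind, in the IAO basis and the charges are IAO charges, at B3LYP-D3(BJ)/def2-SVP. By that count, C4-O8 stands at 47% of its change in bond order at the transition state, and C4-O5 stands at 49% of its change in bond order. For the other forming bond of the ring, O5-C7 stands at 60% of its change in bond order. Over all of them, the three forming and breaking bonds have made 52% of their change in bond order on average. Where along the path does that place the saddle point? The blind forecast that the transition state would be central holds: the saddle point is central.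

What does it cost to get there? A convention for the energies is needed too: the level is ωB97M-V/def2-TZVP//B3LYP-D3(BJ)/def2-SVP in the gas phase and the energies are given in electronic energy, unless something else is named; a barrier is counted from the separated molecules. One way to ask is what each molecule pays to reach its shape in the ring. In the calculation, the electronic distortion energy of partner B at B3LYP-D3(BJ)/def2-SVP in the gas phase, 51.3 kcal/mol, is larger than that of partner A, 20.4 kcal/mol. Against these costs stands an electronic interaction energy of -9.8 kcal/mol between the two distorted partners at the transition state at B3LYP-D3(BJ)/def2-SVP in the gas phase. At the level of the geometry, the result is a barrier in electronic energy above the separated molecules at B3LYP-D3(BJ)/def2-SVP in the gas phase that comes to 61.8 kcal/mol. The refined energy yields a barrier in electronic energy above the separated molecules at ωB97M-V/def2-TZVP//B3LYP-D3(BJ)/def2-SVP in the gas phase that comes to 63.9 kcal/mol. As to the height, the blind forecast of 48.0 kcal/mol for the barrier in electronic energy above the separated molecules at ωB97M-V/def2-TZVP//B3LYP-D3(BJ)/def2-SVP in the gas phase was 15.9 kcal/mol too low.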